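In `[c:1]1c(N(C[CH:3]=[CH2:7])C(=O)CNCC)c(ccc1OC)C(c1c2c(OC(C)(C=C2)C)c(OC)cc1)=O>>C1[CH:3][CH2:7][c:1]2c(c(ccc2OC)C(c2ccc(OC)c3c2C=CC(C)(O3)C)=O)N1C(=O)CNCC`, C1 is the open-valence carbon of a benzene ring, flanked by the ring carbon bearing the methoxy group and the ring carbon bearing the amide nitrogen. That nitrogen also bears the allyl group, whose double bond joins C3 to the terminal carbon C7. On the far side of the nitrogen-bearing ring carbon sits the ketone group.

What happens here is a closure of a six-membered ring by an aryl radical onto an allyl group.

Which bonds change? C7-C1 forms, and C7-C3 falls to a single bond. The product carries its open valence on C3.

What would one expect from these structures? The forecaster reasoned that an aryl radical would be very reactive. Trading an alkene pi bond for a strong carbon-carbon bond should be strongly exothermic. The transition state should therefore be early, with a long forming bond. A short tether should make it awkward to bring C7 onto the radical orbital. The forecaster thought the amide nitrogen's liking for planarity would add a further cost. Freezing the allyl rotors should add an entropy cost to the free energy barrier.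

How long are the two bonds at the saddle point? The alkene shows C7-C3 measuring 1.32 Å at the path's start. Across the forming bond the calculation yields C7-C1 of length 2.35 Å at the saddle, beside C7-C3 of length 1.34 Å at the saddle point. The forecast of 2.27 Å for C7-C1 ended up 0.08 Å too short. The new ring has C7-C1 at 1.51 Å at the path's product end, beside C7-C3 measuring 1.49 Å at the path's end.

How large is the barrier? Counting starts at the reactant-side minimum, in gas-phase free energy (Grimme's treatment of low modes, 1 atm and 298 K). Behind the energies and structures stands a neural network potential named OrbMol v2. The ring closure has a 3.5 kcal/mol barrier. The blind guess of 9.5 kcal/mol for the barrier was 6.0 kcal/mol too high. One initial conformer stands behind the barrier.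

And the balance of the step? The ring closure comes with a reaction energy of -40.2 kcal/mol from the first minimum to the last. The potential imitates ωB97M-V/def2-TZVPD.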